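Which bonds change in this step, and between which named atoms? In `COC(=O)C[NH2+:9][BH3-:3]`, N9 carries H9, a second hydrogen, B3 and a methylene carbon, and that methylene carbon is joined to the carbonyl carbon of a methyl ester group. B3 carries H3 and two other hydrogens; the drawing puts a formal positive charge on N9 and a formal negative charge on B3. In `C[C:5](c1ncco1)=[O:6]`, C5 is a carbonyl carbon double-bonded to O6, with a methyl group on one side and an oxazole ring on the other, a five-membered ring of three carbons, one nitrogen and one oxygen. C5 is attached to the ring carbon that lies between the ring nitrogen and the ring oxygen. The whole step is drawn as `COC(=O)C[NH2+:9][BH3-:3].C[C:5](c1ncco1)=[O:6]>>COC(=O)C[NH:9][BH2:3].C[C@@H:5](c1ncco1)[OH:6]`. As drawn, from left to right, this step is a transfer of two hydrogens from an amine borane to a carbonyl group. H9 passes from N9 to O6: H9-N9 breaks and H9-O6 forms. H3 passes from B3 to C5: B3-H3 breaks and H3-C5 forms. C5-O6 drops to a single bond. The product `C[C@@H:5](c1ncco1)[OH:6]` is an alcohol in which C5 bears four different groups, namely the former H3, the hydroxyl group of O6, the methyl group and the oxazole ring, and it is drawn with one defined configuration at C5. The product `COC(=O)C[NH:9][BH2:3]` carries no formal charges: N9 bears one hydrogen, the methylene carbon and B3, and B3 bears two hydrogens and N9. One level serves throughout, B3LYP-D3(BJ)/def2-SVP, and the energies are electronic; the zero of every barrier is the separated molecules; no structure was relaxed in a solvent model: each such model acts on the gas-phase geometries as they are. From the gas phase to a conductor-like polarizable continuum model of acetonitrile this step's barrier goes from 2.5 kcal/mol to 10.9 kcal/mol: a change of +8.4 kcal/mol. Across the 63 steps counted in this class, the shifts centre on a median of +9.6 kcal/mol, with eight of ten inside +8.3 kcal/mol to +10.7 kcal/mol; this step does not belong to those counted and lies within that span. Should a further step of the class come up, the barrier in the conductor-like model of acetonitrile is estimated as the one in the gas phase plus 9.6 kcal/mol, the margin being 1.3 kcal/mol, the farthest that the span runs from its median; that margin is on the change of medium alone. This step's barrier by the rule is 2.5 kcal/mol plus 9.6 kcal/mol, which is 12.1 kcal/mol, beside 10.9 kcal/mol computed in the conductor-like model of acetonitrile; the two lie 1.2 kcal/mol apart, inside the margin; had nothing been added, 8.4 kcal/mol would lie between the two.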